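`CC(NN)[CH2:8][OH:6]`

Here C8 carries a hydroxyl group, O6 with H6, and two hydrogens, one of them named H8, while the carbon next to it carries a methyl group and a hydrazine group: `CC(NN)[CH2:8][OH:6]>>CC(NN)[CH:8]=[O:6].[H][H]`. A hydrogen-hydrogen bond forms, a carbon-hydrogen bond breaks, a hydrogen-oxygen bond breaks and a carbon-oxygen single bond becomes a double bond: this pattern the step shares with the other members of its class, steps that start from one molecule, all from two public data sets, all recomputed alike. Membership goes by the changing bonds and by which of them share an atom, not by what else the molecule bears; the largest member has 9 non-hydrogen atoms. The starting material, `CC([CH2:8][OH:6])NN`, is a primary alcohol on a chain of three carbons, with the hydrazine group on the middle carbon. That middle carbon also holds one hydrogen, and with the methyl group, the hydrazine group and C8 it has four different groups on it; the drawing gives it no stereo mark. The nitrogen bonded to it holds one hydrogen, and the far nitrogen holds two. No atom in the drawing has a formal charge. The drawing shows no reagent and no partner: one molecule goes in and two come out. The two hydrogens that leave sit on neighbouring atoms. C8-H8 breaks, O6-H6 breaks and H6-H8 forms in the same step, while C8-O6 rises to a double bond. At the saddle point C8, O6, H6 and H8 make up a ring of four atoms. The products are `CC([CH:8]=[O:6])NN`, an aldehyde whose C8 now bears O6 as a carbonyl oxygen and a single hydrogen, and the hydrogen molecule `[H][H]`. Barriers from the minimum at the reactant end of the path, in electronic energy, in the gas phase, on geometries optimised at B3LYP-D3(BJ)/def2-SVP. +1.9 kcal/mol: by so much this step's barrier moves from B3LYP-D3(BJ)/def2-SVP, 94.1 kcal/mol, to ωB97M-V/def2-TZVP, 96.0 kcal/mol. For that change the class's median is +2.6 kcal/mol over 106 steps computed alike; eight of ten lie between +1.9 kcal/mol and +5.4 kcal/mol; this step lies at the lower edge of that span. The class's median move, +2.6 kcal/mol, is smaller than the allowance, so it is the allowance that counts; what carries over to a next step computed alike is the barrier at B3LYP-D3(BJ)/def2-SVP plus the class's median, with an allowance of 2.8 kcal/mol, as an estimate of the barrier at ωB97M-V/def2-TZVP: it held in eight of ten or more of these steps. With nothing added this step's barrier at B3LYP-D3(BJ)/def2-SVP lies 1.9 kcal/mol from the one at ωB97M-V/def2-TZVP; the class's median brings it to 96.7 kcal/mol, which is 0.7 kcal/mol off: within the allowance. This step belongs to the 106 steps counted.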